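Start with the drawing: `[nH]1c(nc2c(cccc2)c1=O)/[CH:5]=[CH:3]/C(c1c(cccc1)OC)=O.[CH:4]1=[CH:1][CH:8]=[CH:9]C1>>C([C@@H:3]1[C@@H:9]2C[C@@H:4]([CH:1]=[CH:8]2)[C@H:5]1c1[nH]c(c2c(n1)cccc2)=O)(=O)c1ccccc1OC`. Reading it: the substrate has the alkene C3-C5. C3 carries a ketone whose other side is an ortho-methoxyphenyl ring, and C5 carries a fused ring system with two nitrogens and a ring carbonyl. The cyclopentadiene has C4-C1 and C8-C9 as its double bonds, C1-C8 as the single bond between them, and a methylene joining C4 to C9. In the product, C5-C4 and C3-C9 are new bonds and the methylene is a bridge. C3-C5 falls to a single bond, C4-C1 and C8-C9 drop to single bonds, and C1-C8 becomes a double bond.

Read left to right, the step is a Diels-Alder reaction.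

The forecaster saw the drawings, the changing bonds, the method and the questions, but no number. The forecaster reasoned that the ketone and the ring would both withdraw electrons. It reasoned that the ketone would make C5 electrophilic and that the ring's carbon-nitrogen double bond would make C3 electrophilic. The forecaster judged the carbonyl to be the stronger acceptor. It expected some lost conjugation from the twisted aryl ring. Attack at C5 should therefore come first, with C5-C4 expected as the shorter forming bond. The competing pull of the ring should temper the difference between the two bonds.

On the barrier, a second acceptor should lower it relative to a simple acceptor-substituted alkene. Attractive contact between the flat aromatic groups and the diene should help too. Against this, the forecaster weighed the cost of substituents on both alkene carbons and the weaker pull of the twisted ketone. Charge separation should gain little in the gas phase. The forecaster concluded with one figure for the barrier and one for each forming bond.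

Now the calculation. The zero is the separate molecules, in gas-phase electronic energy. The origin of both geometries and energies is a neural network potential, OrbMol v2. The potential imitates ωB97M-V with def2-TZVPD. A small network trained on like steps at the potential's target DFT level corrected both geometries and energies.

This step has a barrier that comes to 8.0 kcal/mol. The blind guess of 8.0 kcal/mol for the barrier turned out right to the printed digit. Across the whole step there is a reaction energy of -30.9 kcal/mol between the separated, relaxed molecules of both sides. The barrier belongs to a single initial conformer.

Next, the electrons and the bonds. GFN2-xTB yielded the Wiberg bond orders and the charges. On charge, the substrate has taken up electron density at the transition state, and the cyclopentadiene has given up electron density at the transition state. How far have the bonds changed at the saddle point? The forming bonds stand as C5-C4 with a bond order of 0.30 in the transition state and C3-C9 with a bond order of 0.32. The alkene bond shows C3-C5 with a bond order of 1.42. Around the diene ring the calculation shows C4-C1 with a bond order of 1.46, C1-C8 with a bond order of 1.41 and C8-C9 with a bond order of 1.44.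

The two new bonds come out as C5-C4 at 1.57 Å at the path's end and C3-C9 at 1.58 Å at the product end of the path. Now the forming bonds at the transition state, one at a time. The optimised structure shows C5-C4 at 2.24 Å at the transition state. The forecast of 2.10 Å for C5-C4 proved 0.14 Å too short. Its partner shows C3-C9 of length 2.18 Å in the transition state. The guess of 2.36 Å for C3-C9 proved 0.18 Å too long. The carbonyl group on the alkene lies away from the diene (exo), and the other approach is not told here.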